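`N[CH:4]1[C:8](=O)[O:5][CH2:9]1`

An amino group and one hydrogen sit on C4, right next to the carbonyl carbon C8 of the reactant `N[CH:4]1[C:8](=O)[O:5][CH2:9]1`. The step as drawn is `N[CH:4]1[C:8](=O)[O:5][CH2:9]1>>N[CH:4]=[C:8]=O.[O:5]=[CH2:9]`. The bonds that change in this step: a carbon-carbon bond breaks, a carbon-oxygen bond breaks, a carbon-carbon single bond becomes a double bond and a carbon-oxygen single bond becomes a double bond; the members of its class, steps that start from one molecule, drawn from two public data sets and recomputed here, share this pattern. The class takes in which changing bonds share an atom and leaves out all else in a structure; in size the members go up to 9 non-hydrogen atoms. The reactant is a four-membered lactone, with the ring running from C4 to C8, on to the ring oxygen O5, then to the methylene carbon C9 and back to C4. C8 holds the carbonyl oxygen outside the ring, and C9 holds two hydrogens. C4 has four different partners and is a stereocentre, drawn with no configuration. No atom carries a formal charge on either side of the arrow. The ring comes apart at two opposite bonds: C4-C9 breaks and C8-O5 breaks. C4-C8 rises to a double bond, and C8 then holds two double bonds, one to C4 and one to its oxygen, in the ketene `N[CH:4]=[C:8]=O`, whose C4 bears the amino group and the hydrogen. C9-O5 rises to a double bond, and C9 with its two hydrogens leaves as formaldehyde `C=O`. Barriers from the minimum at the reactant end of the path, in electronic energy, in the gas phase, on geometries optimised at B3LYP-D3(BJ)/def2-SVP. From B3LYP/def2-SVP to B3LYP-D3(BJ)/def2-SVP this step's barrier goes from 51.7 kcal/mol to 51.4 kcal/mol: by -0.3 kcal/mol. In its class, 99 steps computed alike, the same change comes to -0.5 kcal/mol in the median and to between -0.8 kcal/mol and -0.2 kcal/mol in eight of ten: this step lies inside that span. In eight of ten or more of these steps the class's median, added to the barrier at B3LYP/def2-SVP, gave the barrier at B3LYP-D3(BJ)/def2-SVP to within 0.3 kcal/mol: on a next step of the class computed alike allow for that much. If nothing is added, this step's barrier at B3LYP/def2-SVP is 0.3 kcal/mol off the one at B3LYP-D3(BJ)/def2-SVP; once the median is added the distance is 0.2 kcal/mol (the sum: 51.2 kcal/mol): within the allowance. This step is itself among the 99 steps counted.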